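The forecaster in this case could see the structures, the bonds that change, the level and the medium, and it could see no number of the calculation. The step as drawn is `CCOC(=O)[C:8](=[CH2:2])[CH2:7][S:6][C:3]#[N:1]>>CCOC(=O)[C:8]([CH2:2][N:1]=[C:3]=[S:6])=[CH2:7]`. As drawn, from left to right, this step is a [3,3]-sigmatropic rearrangement of an allylic cyanate or thiocyanate to an isocyanate or isothiocyanate. The drawing shows an ethyl ester group on C8, a terminal methylene at C2 doubly bonded to C8, and a methylene at C7 that carries sulfur. S6 in turn bears the cyano group, C3 and N1. The chain C2, C8, C7, S6, C3, N1 counts six atoms, so the new bond N1-C2 closes a ring as S6-C7 breaks. In the drawn product C8-C2 drops to a single bond, while C7-C8 and C3-S6 each rise to a double bond, and N1-C3 passes from triple to double.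

From these structures the forecaster reasoned that the electrons would simply move around a cyclic array. It assumed that no charges and no radicals would appear. It argued that the nitrogen lone pair would be well positioned and that the carbon-sulfur bond would be long and weak. It also expected the heteroallene of the product to be more stable than the triple-bonded group of the reactant. The forecaster reasoned that the ester group on C8 would make C2 a slightly better acceptor for the incoming nitrogen. That group should also lower the barrier slightly relative to a plain allyl case. A thermal correction was expected to penalize the ordered cyclic structure slightly. On geometry, the forecaster reasoned that sulfur bonds would lengthen readily, and that the breaking bond would be stretched well beyond its normal length. It expected the forming nitrogen-carbon bond to stay longer than a finished single bond. The forecaster judged that both partial bonds would be extended by similar fractions of their changes, and it concluded that the transition state would be central.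

What follows is free energy (harmonic, 1 atm) at ωB97M-V/def2-TZVP on geometries from B3LYP-D3(BJ)/def2-SVP in the gas phase, with each barrier counted from the reactant at its lowest located minimum, wherever nothing else is named. For this rearrangement the calculation yields a barrier that comes to 26.8 kcal/mol in free energy (harmonic, 1 atm) above the reactant at its lowest located minimum at ωB97M-V/def2-TZVP//B3LYP-D3(BJ)/def2-SVP in the gas phase. The blind forecast of 26.0 kcal/mol for the barrier in free energy (harmonic, 1 atm) above the reactant at its lowest located minimum at ωB97M-V/def2-TZVP//B3LYP-D3(BJ)/def2-SVP in the gas phase proved 0.8 kcal/mol too low, which counts as a hit. The step as a whole carries a -2.7 kcal/mol reaction energy in free energy (harmonic, 1 atm) between the reactant and the product, each at its lowest located minimum at ωB97M-V/def2-TZVP//B3LYP-D3(BJ)/def2-SVP in the gas phase.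

The geometry comes next. The finished new bond in the product has N1-C2 at 1.44 Å at the product end of the path, and the saddle point has N1-C2 at 2.10 Å at the transition state. The forecast of 2.10 Å for N1-C2 proved exactly right, which counts as a hit. The bond that breaks starts from S6-C7 at 1.87 Å at the reactant end of the path and stands, in the optimised saddle point, at S6-C7 at 2.51 Å at the transition state. The forecast of 2.50 Å for S6-C7 proved 0.01 Å too short, which counts as a hit.

Lengths alone leave open how far each bond has travelled, and bond orders address that question. Bond orders are Wiberg bond orders in the IAO basis and charges are IAO charges, at B3LYP-D3(BJ)/def2-SVP. The saddle point has a bond order of 0.33 for N1-C2 at the transition state and a bond order of 0.38 for S6-C7. Between N1 and S6 the computed values are a bond order of 2.41 for N1-C3 and a bond order of 1.50 for C3-S6. Along the carbon chain they are a bond order of 1.39 for C8-C2 and a bond order of 1.45 for C7-C8. N1-C2 stands at 33% of its change in bond order, and S6-C7 stands at 60% of its change in bond order. The forecaster had expected similar fractions, but by this measure they lie further apart than that. S6-C7 is further along than N1-C2 at the transition state, with a synchronicity of 0.71 at the transition state. Along the path the bonds change in one stage. On average the two forming and breaking bonds stand at 47% of their change in bond order at the transition state. The blind forecast that the transition state would be central holds: the saddle point is central.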